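The forecaster thought first of an internal redox exchange, in which two hydrogens would change hands inside one molecule. The structures themselves show what has to happen. In the reactant `CC(C)([CH:7]=[O:5])[CH:1](N)[OH:4]` the carbon C1 bears an amino group, the hydrogen H1 and the hydroxyl oxygen O4, which bears H4. A carbon with two methyl groups joins C1 to the aldehyde carbon C7, whose oxygen is O5. In the product `CC(C)([CH2:7][OH:5])[C:1](N)=[O:4]` the former H1 is bonded to C7 and the former H4 to O5. Between the two pictures C7-H1 forms and O5-H4 forms, while C1-H1 breaks and O4-H4 breaks. C1-O4 rises to a double bond, and C7-O5 drops to a single bond. The six atoms C1, H1, C7, O5, H4 and O4 make up the ring of the transition state.

On the height of the barrier, the forecaster reasoned that a neutral, uncatalysed hydride shift between two carbons would demand much reorganisation at both carbons. It reasoned that the amino group on C1 should make H1 more hydridic and so take something off the cost. On the two breaking bonds, the forecaster judged the proton shift to be the easier of the two events. O4-H4 was therefore expected to be stretched to a lesser degree at the transition state than C1-H1. On the position of the transition state, the forecaster argued that a strongly favoured product should pull the saddle point toward the reactant side, whereas the hydride shift would by its nature need a stretched geometry. Weighing the two, the forecaster concluded that the transition state would be central.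

The geometry comes next. At the saddle point the calculation gives C7-H1 at 1.47 Å and O5-H4 at 1.66 Å and C1-H1 at 1.59 Å and O4-H4 at 1.02 Å at the transition state. For what follows, charges are IAO charges and bond orders are Wiberg bond orders in the IAO basis, at B3LYP-D3(BJ)/def2-SVP on the data set's geometries. On the two bonds that break, the bond order of O4-H4 at the transition state, 0.69, is larger than that of C1-H1, 0.35. On the two bonds that form, the bond order of O5-H4 at the transition state, 0.16, is smaller than that of C7-H1, 0.45. Expressed as shares of each bond's change, C1-H1 has made 62% of its change in bond order at the transition state, and O4-H4 has made 15% of its change in bond order. For the proton's two bonds, at the transition state, O4-H4 and O5-H4 are about equally far along. Over the whole set, the four forming and breaking bonds have made 35% of their change in bond order on average at the transition state, and the calculation gives a synchronicity of 0.61 at the transition state. The transferred hydrogen on carbon carries a charge of -0.05 e on H1 at the transition state, and the one on oxygen carries a charge of 0.35 e on H4.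

The energies need their convention stated: barriers are counted from the reactant as the data set optimised it on its own; unless something else is named they are given in electronic energy, in the gas phase, at B3LYP-D3/TZVP. The energies are the RGD1 data set's own, at B3LYP-D3/TZVP; the set assigned the saddle point to this reaction with a trained classifier and reports no path followed from it at a DFT level; bond orders and charges are ours, at B3LYP-D3(BJ)/def2-SVP on the data set's geometries. For the forward direction the calculation gives a 46.7 kcal/mol barrier in electronic energy at B3LYP-D3/TZVP in the gas phase (above the reactant as the data set optimised it on its own). Between the two sides it gives a reaction energy of -17.8 kcal/mol in electronic energy at B3LYP-D3/TZVP in the gas phase (between the molecules of the two sides, each as the data set optimised it on its own). For the way back it gives a reverse barrier of 64.5 kcal/mol in electronic energy at B3LYP-D3/TZVP in the gas phase (above the product as the data set optimised it on its own).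

The verdicts can now be taken item by item. On the barrier, the blind forecast of 34.0 kcal/mol for the barrier in electronic energy at B3LYP-D3/TZVP in the gas phase (above the reactant as the data set optimised it on its own) came out 12.7 kcal/mol too low. On the carbon-hydrogen bond that breaks, the blind forecast of 1.35 Å for C1-H1 at the transition state came out 0.24 Å too short. On the oxygen-hydrogen bond that breaks, the forecast of 1.12 Å for O4-H4 came out 0.10 Å too long, which counts as a hit. On the position of the saddle point, the blind forecast that the transition state would be central does not hold: this is an early transition state.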